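`CCC[NH2:7].[O:6]=[NH:1]`

The forecaster thought at once of an addition of the N7-H7 bond of an amine across the nitrogen-oxygen double bond of the small partner. What can be read off the drawings before any number is asked for? The whole change is `CCC[NH2:7].[O:6]=[NH:1]>>CCC[NH:7][NH:1][OH:6]`. N1-N7 forms, O6-H7 forms, N7-H7 breaks, and the four atoms N7, H7, O6 and N1 close a ring of four at the saddle point. For the names used below, partner A is `CCC[NH2:7]`, which bears H7 and N7, and partner B is `[NH:1]=[O:6]`, which bears N1 and O6.

The forecaster reasoned that N1 would be the electron-poor end of a polarised double bond and that O6 would be ready to take up the hydrogen. It reasoned that the propyl chain would help the attacking nitrogen only mildly. The forecaster judged that the cost should lie in the four-membered arrangement, where the hydrogen would have to travel along a bent route and the pi bond would have to be given up. The forecaster concluded that the barrier should be far from that of a free capture yet below what an unactivated alkene would demand. The forecaster thought that making the nitrogen-nitrogen bond should be electronically easy, so it expected that bond to have much of its bonding in place while still stretched beyond its final length. The hydrogen was expected to be roughly midway between its two neighbours. With a heavy-atom bond partly made and a shared hydrogen, the forecaster concluded that the transition state would be central.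

What has to be known to test this? The geometry comes to begin with. For the new heavy-atom contact the calculation gives N1-N7 measuring 1.52 Å at the transition state, to be set against N1-N7 measuring 1.42 Å at the product end of the path. On this distance: the blind forecast of 1.75 Å for N1-N7 at the transition state is 0.23 Å longer than the calculated value. The next question is where the hydrogen sits. The calculation finds N7-H7 measuring 1.02 Å at the reactant end of the path and then N7-H7 measuring 1.15 Å at the transition state. On this distance: the forecast of 1.25 Å for N7-H7 is 0.10 Å longer than the calculated value and counts as a hit. On the oxygen side the calculation puts O6-H7 measuring 1.51 Å. The hydrogen thus sits nearer to N7 than the forecaster's guess of roughly midway had placed it.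

Which motion carries the system over the top? The saddle point has a single imaginary frequency of 1205i cm-1. Within that mode, of the stretching of the three forming and breaking bonds in the imaginary mode, O6-H7 makes up 74%, and of the stretching of the three forming and breaking bonds in the imaginary mode, N1-N7 makes up 0%.

How high is the climb, and what is it made of? A convention is needed for that: what follows is electronic energy at B3LYP-D3(BJ)/def2-SVP in the gas phase wherever nothing else is named, with each barrier counted from the separated molecules. Split into the cost of bending each molecule and the return from bringing them into contact, the 12.6 kcal/mol of electronic energy to distort partner A, the 22.4 kcal/mol of electronic energy to distort partner B and the electronic interaction energy of -7.4 kcal/mol between them add up to the barrier of 27.6 kcal/mol in electronic energy above the separated molecules at B3LYP-D3(BJ)/def2-SVP in the gas phase. The calculation arrives at a 27.6 kcal/mol barrier in electronic energy above the separated molecules at B3LYP-D3(BJ)/def2-SVP in the gas phase. On the height: the blind forecast of 28.0 kcal/mol for the barrier in electronic energy above the separated molecules at B3LYP-D3(BJ)/def2-SVP in the gas phase lies 0.4 kcal/mol over the calculated value and counts as a hit.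

How much charge has passed between the molecules at that point? Here charges are IAO charges and bond orders are Wiberg bond orders in the IAO basis. By this count, partner A has given up 0.54 e of charge at the transition state. On the atoms, the calculation gives a charge of -0.23 e on O6 at the reactant end of the path and a charge of -0.63 e on O6 at the transition state.

What remains to be asked is how far each bond has come at the top. For the heavy-atom bond, N1-N7 has made 89% of its change in bond order. For the two bonds to hydrogen, O6-H7 has made 32% of its change in bond order, and N7-H7 has made 35% of its change in bond order. Over all of them, the three forming and breaking bonds have made 52% of their change in bond order on average. On the position of the saddle point along the way: the blind forecast that the transition state would be central holds: the transition state is central.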